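`C[Si:7](C)(C)[C:1](c1ccc(Cl)cc1)=[O:2]`

For the bonds to be made and broken, Si7-O2 and Si7-C1, the place to start is the drawing: `C[Si:7](C)(C)[C:1](c1ccc(Cl)cc1)=[O:2]>>C[Si:7](C)(C)[O:2][C:1]c1ccc(Cl)cc1`. As drawn, from left to right, this step is a 1,2-shift of silicon from carbon to oxygen in an acylsilane. The left side is a single neutral molecule, the acylsilane `C[Si:7](C)(C)[C:1](=[O:2])c1ccc(Cl)cc1`. Its carbonyl carbon C1 is joined to the silicon atom Si7 and double-bonded to O2. Si7 belongs to a trimethylsilyl group, and the aryl group on C1 is a para-chlorophenyl ring. The right side is also a single neutral molecule, `C[Si:7](C)(C)[O:2][C:1]c1ccc(Cl)cc1`, a siloxycarbene built from the same atoms as the acylsilane. Si7-O2 is the new bond on this side. O2 is a terminal carbonyl oxygen on the left and a bridge between Si7 and C1 on the right. Si7-C1 is gone. C1-O2 drops to a single bond. On the right, C1 is drawn with no hydrogen and no formal charge, and two of its valence electrons stand outside any bond. A count of the bond lines at C1 gives four on the left and two on the right. At silicon, one single bond to carbon is exchanged for one single bond to oxygen. The two reaction energies told here are taken between the reactant and the product, each at its lowest located minimum, as the product side's energy less the reactant side's; geometries, harmonic frequencies and energies are all computed at B3LYP-D3(BJ)/def2-SVP in the gas phase; in this class one molecule becomes another; each species counts as an ideal gas at 1 atm, 298.15 K. This step's reaction energy: 27.9 kcal/mol in electronic energy, 26.8 kcal/mol in free energy; the correction is -1.1 kcal/mol. The entropy term alone comes to -0.4 kcal/mol: as many molecules leave as entered, and what changes is mostly vibration; the rest of the correction, -0.7 kcal/mol, is zero-point energy and thermal enthalpy. For the 14,077 computed steps of whatever class in which one molecule becomes another, the largest with 26 non-hydrogen atoms, the median of the corrections is 0.0 kcal/mol and four in five fall between -1.7 kcal/mol and +2.8 kcal/mol; for any such step of a class not counted here the electronic reaction energy stands as the estimate; margin 2.8 kcal/mol. For the 105 steps counted in this class alone the correction has a median of -0.8 kcal/mol and spans -1.5 kcal/mol to -0.1 kcal/mol in four cases of five; this step lies inside that range. With the class known, take 0.8 kcal/mol off a further step's electronic reaction energy to get the one in free energy, with a margin of 0.7 kcal/mol, as far as that range reaches from the median; the two margins come from how far the corrections scatter; the error of the level itself is in neither. On this step the coarser rule adds nothing: 27.9 kcal/mol against 26.8 kcal/mol computed, 1.1 kcal/mol apart, inside the coarser rule's margin of 2.8 kcal/mol. The class's rule on this step: 27.9 kcal/mol less 0.8 kcal/mol gives 27.1 kcal/mol, 0.3 kcal/mol from the computed 26.8 kcal/mol, inside the class's margin of 0.7 kcal/mol; here the class's rule comes nearer.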